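Look at the bonds: in `c1cncc(C[C:9]#[CH:7])c1.C[S:2][OH:8]>>C[S@:2]([C:9](Cc1cccnc1)=[CH2:7])=[O:8]`, you have to make C7-H8 and C9-S2, and you have to break O8-H8. The step drawn here, read from left to right, is a syn addition of a sulfenic acid to an alkyne over five centres, giving the vinyl sulfoxide. What are you holding on the left? One molecule, `[CH:7]#[C:9]Cc1cccnc1`, is a pyridine ring with a methylene group on the ring carbon two bonds away from the nitrogen, and that methylene group carries the alkyne. C9 is the inner alkyne carbon, bonded to the methylene group; C7 is the terminal alkyne carbon and carries a hydrogen of its own. The other molecule, `C[S:2][OH:8]`, is the sulfenic acid: S2 carries a methyl group and O8, and O8 carries H8. And on the right? You have a single molecule, `[CH2:7]=[C:9](Cc1cccnc1)[S@@:2](C)=[O:8]`, the vinyl sulfoxide. Where does H8 end up? H8 passes from O8 to C7, which now carries two hydrogens. C7-C9, drawn triple on the left, is drawn double on the right, and C9 bears the methylene group and S2. S2 now carries the methyl group, C9 and O8, its bond to oxygen is drawn double, and the drawing specifies one configuration at sulfur. The geometries come from B3LYP-D3(BJ)/def2-SVP and stay the same at both levels; all energies are electronic energies in the gas phase; reaction energies are differences between the separate, relaxed molecules of the two sides. This step's reaction energy is -29.2 kcal/mol at M06-2X/def2-TZVP and -32.2 kcal/mol at ωB97M-V/def2-TZVP: a shift of -3.0 kcal/mol. In this class, with 289 steps counted, the same change of level shifts the reaction energy by -2.9 kcal/mol in the median, by -3.4 kcal/mol to -2.6 kcal/mol in eight of ten; this step, one of those counted, lies inside that span. As to a further step of the class, the estimate of the reaction energy at ωB97M-V/def2-TZVP is the value at M06-2X/def2-TZVP less 2.9 kcal/mol, allowing 0.5 kcal/mol, that span's farthest reach from its median; such a margin covers the move from one level to the other and says nothing of the error left at the second. Worked on this step, -29.2 kcal/mol less 2.9 kcal/mol makes -32.1 kcal/mol, against -32.2 kcal/mol at ωB97M-V/def2-TZVP, 0.1 kcal/mol away, inside the margin.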